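The reactant `C=[C:6]([NH:7]N)[O:1][CH2:8]C` carries three groups on a single alkene carbon, C6: the terminal methylene group of the double bond, the ethoxy group through O1, and the hydrazine unit through N7. N7 bears one hydrogen and a terminal amino group, while O1 is bonded to C6 and to C8, the methylene carbon of the ethyl group, and C8 also bears a methyl group. The reaction as drawn is `C=[C:6]([O:1][CH2:8]C)[NH:7]N>>C[CH2:8][NH:7]N.C=[C:6]=[O:1]`. The bonds that change in this step: a carbon-nitrogen bond forms, a carbon-nitrogen bond breaks, a carbon-oxygen bond breaks and a carbon-oxygen single bond becomes a double bond; the members of its class, steps that start from one molecule, drawn from two public data sets and recomputed here, share this pattern. The class takes in which changing bonds share an atom and leaves out all else in a structure; in size the members go up to 10 non-hydrogen atoms. Along the drawn chain, N7 and C8 stand three bonds apart, linked through C6 and O1. C8-O1 breaks and C8-N7 forms, and the ethyl group passes from oxygen to nitrogen. In the same step N7-C6 breaks, which detaches the hydrazine unit from the alkene carbon, and C6-O1 rises to a double bond. At the saddle point the reacting atoms C8, N7, C6 and O1 form a ring of four atoms. Two molecules result: in ethylhydrazine `C[CH2:8][NH:7]N`, N7 now bears the ethyl group, and in ketene `C=[C:6]=[O:1]`, C6 is doubly bonded to both O1 and its methylene carbon. Counted from the minimum at the reactant end of the path: electronic energies, gas phase, geometries from B3LYP-D3(BJ)/def2-SVP throughout. This step's barrier is 65.8 kcal/mol at B3LYP/def2-SVP and 65.0 kcal/mol at B3LYP-D3(BJ)/def2-SVP: it moves by -0.8 kcal/mol. The class's own record, 128 steps computed alike: a median move of -0.9 kcal/mol, eight of ten from -2.0 kcal/mol to -0.4 kcal/mol: this step lies inside that span. The class's median move, -0.9 kcal/mol, is smaller than the allowance, so it is the allowance that counts; for a next step of this class computed alike, add the class's median to its barrier at B3LYP/def2-SVP and allow 1.1 kcal/mol either way for the barrier at B3LYP-D3(BJ)/def2-SVP: in the class itself that held for eight of ten or more of the steps. If nothing is added, this step's barrier at B3LYP/def2-SVP is 0.8 kcal/mol off the one at B3LYP-D3(BJ)/def2-SVP; once the median is added the distance is 0.1 kcal/mol (the sum: 64.9 kcal/mol): within the allowance. This step is itself among the 128 steps counted.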